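The question is which bonds change in the step `COc1ccc(/[C:2](C)=[S+:9]/[O-:8])cc1.FC(F)(F)[C:1]#[CH:4]>>COc1ccc([C@:2]2(C)[S:9][O:8][C:1](C(F)(F)F)=[CH:4]2)cc1`, and how high its barrier is.

C2-C4 and O8-C1 have to be made, and these are the two bonds that form. Nothing drawn has to break outright: C2-S9 drops to a single bond and C4-C1 drops to a double bond, while S9-O8 is drawn as a single bond on both sides of the arrow.

In `COc1ccc(/[C:2](C)=[S+:9]/[O-:8])cc1`, C2 carries a methyl group and an aryl ring with a methoxy group para to C2, and it is doubly bonded to S9. S9 bears a formal positive charge and O8 a formal negative charge, with S9 as its only neighbour. The chain C2, S9, O8 therefore offers two end atoms, C2 and O8. In `[CH:4]#[C:1]C(F)(F)F`, the triple bond joins C1, which bears the trifluoromethyl group, to C4, which bears the hydrogen. The reaction as drawn links C2 to C4 and O8 to C1, so the hydrogen-bearing carbon ends up on C2 and the trifluoromethyl-bearing carbon on O8.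

Reading round the product `COc1ccc([C@@:2]2(C)[CH:4]=[C:1](C(F)(F)F)[O:8][S:9]2)cc1`, the atoms run C2, S9, O8, C1, C4 and back to C2: a ring of five atoms, with a double bond between C1 and C4. Both formal charges are gone from the drawing. C2 now has four different neighbours, the methyl carbon, the aryl carbon, S9 and C4, and it is drawn as a stereocentre. O8 has two neighbours, S9 and C1.

Each number in a solvent rests on single points at the gas-phase geometries, in electronic energy at B3LYP-D3(BJ)/def2-SVP, and is set against the gas phase; the barrier is counted from the complex of the two partners; up to 0.5 kcal/mol counts as about the same. At the saddle point the reacting atoms C2, C4, C1, O8 and S9 form a ring of five atoms. For this step the calculation gives a barrier of 15.8 kcal/mol in the gas phase. In the conductor-like model acetonitrile raises the barrier by 1.5 kcal/mol and toluene raises it by 0.8 kcal/mol. C1 keeps its trifluoromethyl group and C4 its hydrogen on both sides of the arrow. In SMD acetonitrile raises the barrier by 0.9 kcal/mol and toluene raises it by 0.3 kcal/mol: the second counts as about the same as in the gas phase. C2 likewise keeps its methyl group and its aryl ring as drawn. For acetonitrile SMD leaves the barrier 0.6 kcal/mol below the conductor-like model's, the larger of the two gaps between the models. The charges are IAO charges. The labelled atoms are C2, S9 and O8 of the sulfur-bearing reactant and C1 and C4 of the alkyne: at them C2-C4 and O8-C1 form, C2-S9 drops to a single bond and C4-C1 drops to a double bond. The labelled atoms bear 0.38 e less charge, whatever its sign, at the transition state than at the reactant end of the path. Take 100 steps computed alike whose labelled atoms bear over 0.10 e less charge, signs aside, at the transition state: acetonitrile in the conductor-like model lowers the barrier in 31 of them, leaves it about the same in 36 and raises it in 33; this step is among the 33 with the higher barrier; in SMD acetonitrile raises this step's barrier.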